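`C[Si](C)(C)[N:9]=[N+:8]=[N-:3].C/[CH:5]=[CH:6]/C>>C[Si](C)(C)[N:9]1[N:8]=[N:3][C@H:6](C)[C@H:5]1C`

`C[Si](C)(C)[N:9]=[N+:8]=[N-:3].C/[CH:5]=[CH:6]/[N+](=O)[O-]>>C[Si](C)(C)[N:9]1[N:8]=[N:3][C@@H:6]([N+](=O)[O-])[C@@H:5]1C`

Each of the two reactions drawn here, read from left to right, is a 1,3-dipolar cycloaddition of an azide to an alkene.

Same in the methyl member and the nitro member: the azide, trimethylsilyl azide, where a silicon carrying three methyl groups is bonded to N9 of the chain N9, N8, N3. As drawn, N8 has the formal plus charge and N3 the formal minus. Also the same is the alkene's core: a double bond between C5 and C6, one hydrogen on each of these carbons, and a methyl group on C5.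

The bond changes are also shared. Two bonds form, N9-C5 and N3-C6, which tie the two end nitrogens of the azide to the two alkene carbons. No bond is drawn as breaking outright. C5-C6 drops to a single bond, and N9-N8 drops to a single bond.

The one changed group sits on C6. The methyl member has a methyl group there, and the nitro member has a nitro group, attached through its nitrogen. C6 is a reacting atom, the carbon that takes the new bond from N3.

Each product is a five-membered ring of N9, N8, N3, C6 and C5, with a double bond between N8 and N3 and the trimethylsilyl group on N9.

Both members' barriers are counted from the separated molecules; two barriers that lie 1.0 kcal/mol or less apart count as too close to call; one set of geometries, from the gas phase, serves both media; electronic energy and the level B3LYP-D3(BJ)/def2-SVP apply to every barrier here.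

The methyl member's barrier stands at 17.8 kcal/mol and the nitro member's at 12.6 kcal/mol in the gas phase: the two lie 5.2 kcal/mol apart, and the nitro member has the lower barrier.

In a conductor-like polarizable continuum model of toluene, the methyl member has a barrier of 18.5 kcal/mol and the nitro member one of 13.4 kcal/mol, a gap of 5.1 kcal/mol with the nitro member as the lower.

Between the gas phase and the conductor-like model of toluene the two barriers move by +0.7 kcal/mol (the methyl member) and +0.8 kcal/mol (the nitro member); taken as the nitro member's barrier less the methyl member's, the gap is -5.2 kcal/mol in the gas phase and -5.1 kcal/mol in the conductor-like model of toluene, a move of 0.1 kcal/mol.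

For the 490 pairs counted in this class, which 505 reactions make up, a gap moves by 0.3 kcal/mol in the median where a barrier moves by 0.8 kcal/mol (sizes alone), and by 0.6 kcal/mol or less in eight pairs of ten; the order that is called in the gas phase, in 278 pairs, stands in the conductor-like model of toluene in 253, is turned round in none and is too close to call in 25; this pair is among those counted.

As for a further pair of this class, the gap in the gas phase carries over to the conductor-like model of toluene as it is, within 0.6 kcal/mol in eight cases of ten; a barrier by itself moves by 0.8 kcal/mol in the median, at least twice as far as a gap (0.3 kcal/mol); how true the continuum model is lies outside these numbers.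

With 0.1 kcal/mol, the move of this pair's gap lies within the allowance of 0.6 kcal/mol; the nitro member has the lower barrier in the gas phase and in the conductor-like model of toluene alike: the order holds.

How often such an estimate holds was counted on some computed cases of the class; for further cases it may hold less often.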